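`C[C@H:6]1[O:8][CH:5]=[C:3]1Br`

A methyl group and a hydrogen atom sit on C6 of `C[C@H:6]1[O:8][CH:5]=[C:3]1Br`, a bromine atom sits on C3, and a hydrogen atom sits on C5. The reaction as drawn is `C[C@H:6]1[O:8][CH:5]=[C:3]1Br>>C/[CH:6]=[C:3](\Br)[CH:5]=[O:8]`. As drawn, from left to right, this step is a four-electron ring opening of a 2H-oxete.

The ring of the reactant holds four atoms: the saturated carbon C6, the oxygen O8 and the two alkene carbons C5 and C3. O8 is bonded to C6 and to C5, and the one double bond of the ring joins C5 and C3. The fourth ring bond is the single bond between C3 and C6. C6 is the stereocentre of the molecule. The methyl group thus stands on the carbon that is bonded to the ring oxygen by a single bond to a saturated centre, and the bromine atom stands on the neighbouring ring carbon.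

O8-C6 breaks, and the ring opens. No bond forms between atoms that were unbonded in the reactant; the other three changes lie in bonds already present. O8-C5 rises to a double bond, C3-C6 rises to a double bond, and C5-C3 drops to a single bond. The product `C/[CH:6]=[C:3](\Br)[CH:5]=[O:8]` is an open chain with an aldehyde group at C5 and a new alkene between C3 and C6. The bromine atom now stands on an alkene carbon that also bears the aldehyde group, and the methyl group and the bromine atom are drawn cis across C3-C6. C6 is a stereocentre no longer.

Geometries from B3LYP-D3(BJ)/def2-SVP; on them electronic energies in the gas phase, barriers from the reactant at its lowest located minimum. From M06-2X/def2-TZVP to ωB97M-V/def2-TZVP this step's barrier goes from 28.8 kcal/mol to 26.0 kcal/mol: by -2.8 kcal/mol. In its class, 206 steps computed alike, the same change comes to -2.7 kcal/mol in the median and to between -3.1 kcal/mol and -2.3 kcal/mol in eight of ten: this step lies inside that span. Add the class's median to a barrier at M06-2X/def2-TZVP: in eight of ten or more of these steps the sum lay within 0.4 kcal/mol of the barrier at ωB97M-V/def2-TZVP; on a next step of the class allow for as much. For this step the sum is 26.1 kcal/mol and the barrier at ωB97M-V/def2-TZVP 26.0 kcal/mol: 0.1 kcal/mol apart, within the allowance.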